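In this case the forecaster had the drawn structures, the bonds that change, the level, the medium and the question; it had no energy, no distance and no charge from the calculation. What it saw, and what any reader can see, is this step: `COC(=O)[CH-:2][S@@+:6](C)[CH2:7][C:3](OC)=[CH2:4]>>COC(=O)[C@@H:2]([CH2:4][C:3](OC)=[CH2:7])[S:6]C`. The step drawn here, read from left to right, is a [2,3]-sigmatropic rearrangement of an allylic sulfonium or ammonium ylide. On the left, C2 carries the ester group and a formal negative charge and is bonded to S6, a positively charged sulfur that also bears a methyl group and C7. C7 is a methylene bonded to C3, and C3 bears a methoxy group and a double bond to the methylene end C4. On the right, C4-C2 is a new bond, C7-S6 is lost, C3-C7 rises to a double bond and C4-C3 drops to a single bond. S6 is now neutral, bonded to its methyl group and to C2. What the structures cannot show is how high the step climbs or how far each bond has moved at the saddle point.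

The forecaster reasoned that the ester group on C2 would delocalize the ylide charge and leave the ylide relatively unreactive, with a raised barrier. It reasoned that the methoxy group on C3 would ease the bond-breaking half of the event by supporting partial positive character in the allylic fragment, a premise that is probably mistaken, since a donor on the middle carbon gives little resonance support to charge on the allyl ends. The forecaster inferred a single figure for the barrier from these two influences. The forecaster argued that a charged ylide going to a neutral product with a new carbon-carbon bond should be strongly downhill. Such a step should have its transition state displaced toward the reactant side. The forecaster concluded that the transition state would be early. It expected the forming C4-C2 contact to stay long and the breaking C7-S6 bond to be only modestly stretched, and it guessed a distance for each.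

The height of the climb comes next. What follows is free energy (low modes after Grimme, 1 M) at ωB97M-V/def2-TZVP on geometries from B3LYP-D3(BJ)/def2-SVP in the gas phase wherever nothing else is named, with each barrier counted from the reactant at its lowest located minimum. The calculation arrives at an 18.7 kcal/mol barrier in free energy (low modes after Grimme, 1 M) above the reactant at its lowest located minimum at ωB97M-V/def2-TZVP//B3LYP-D3(BJ)/def2-SVP in the gas phase. The blind forecast of 19.0 kcal/mol for the barrier in free energy (low modes after Grimme, 1 M) above the reactant at its lowest located minimum at ωB97M-V/def2-TZVP//B3LYP-D3(BJ)/def2-SVP in the gas phase came out 0.3 kcal/mol too high, which counts as a hit. For the step as a whole the computed balance is a -34.0 kcal/mol reaction energy in free energy (low modes after Grimme, 1 M) between the separate, relaxed molecules of the two sides at ωB97M-V/def2-TZVP//B3LYP-D3(BJ)/def2-SVP in the gas phase.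

Geometry is the next question, beginning with the forming contact. The optimised saddle point has a C4-C2 distance of 2.66 Å at the transition state. The forecast of 2.35 Å for C4-C2 came out 0.31 Å too short. The finished bond comes to a C4-C2 distance of 1.54 Å at the product end of the path. The bond to sulfur on the allyl side shows a C7-S6 distance of 1.93 Å at the reactant end of the path and a C7-S6 distance of 2.38 Å at the transition state. The forecast of 2.30 Å for C7-S6 came out 0.08 Å too short, which counts as a hit.

Bond orders and charges take the account further. Bond orders are Wiberg bond orders in the IAO basis and charges are IAO charges, at B3LYP-D3(BJ)/def2-SVP. The ylide carbon has -0.61 e on C2 at the reactant end of the path and -0.46 e on C2 at the transition state. Sulfur has 0.75 e on S6 at the reactant end of the path and 0.52 e on S6 at the transition state. One allyl terminus carries -0.39 e on C4 at the reactant end of the path and -0.35 e on C4 at the transition state. The other carries -0.38 e on C7 at the reactant end of the path and -0.35 e on C7 at the transition state.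

How far along the path has each bond come at the saddle point? The two drawn changes show a C4-C2 bond order of 0.19 and a C7-S6 bond order of 0.37. Within the allyl fragment stand a C3-C7 bond order of 1.30 and a C4-C3 bond order of 1.56. C4-C2 stands at 17% of its change in bond order, and C7-S6 stands at 50% of its change in bond order. C7-S6 is further along than C4-C2 at the transition state. On average the two forming and breaking bonds stand at 33% of their change in bond order at the transition state. The blind forecast that the transition state would be early holds: the saddle point is early.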